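Take the bonds that have to be made and broken in `O=[C:8]([CH3:9])[N-:7][O:6][C:3](=O)c1ncco1>>O=[C:8]=[N:7][CH3:9].O=[C:3](c1ncco1)[O-:6]`: C9-N7 forms, C9-C8 breaks and N7-O6 breaks. Read the left side with me. The anion carries its negative charge on N7, and N7 is bonded to two atoms, C8 and O6. C8 bears a carbonyl oxygen and the methyl carbon C9. O6 is bonded to C3, which bears a second carbonyl oxygen and a ring of five atoms, one of them nitrogen and one oxygen. Now the right side. C9 has changed partner, from C8 to N7, and C8-N7 rises to a double bond. O6 has departed with C3 and carries the negative charge as drawn. One anion goes in; one neutral molecule and one anion come out.

As drawn, from left to right, this step is a Lossen rearrangement of an O-acyl hydroxamate anion to an isocyanate and a carboxylate ion.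

How high is the barrier of this step? And when somebody quotes you "the barrier", which number do you hear? Let us fix our ground: what follows is electronic energy at ωB97M-V/def2-TZVP on geometries from B3LYP-D3(BJ)/ma-def2-SVP (with p functions on hydrogen) in a conductor-like polarizable continuum model of water wherever nothing else is named, with each barrier counted from the reactant at its lowest located minimum; the geometries were optimised in that medium too. On that footing the step has a barrier of 25.5 kcal/mol in electronic energy above the reactant at its lowest located minimum at ωB97M-V/def2-TZVP//B3LYP-D3(BJ)/ma-def2-SVP (with p functions on hydrogen) in a conductor-like polarizable continuum model of water.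

Is that the number to quote? Climb the ladder of energy kinds with me. Zero-point energy comes first, with a barrier of 22.8 kcal/mol in electronic energy with zero-point energy above the reactant at its lowest located minimum at ωB97M-V/def2-TZVP//B3LYP-D3(BJ)/ma-def2-SVP (with p functions on hydrogen) in a conductor-like polarizable continuum model of water. Enthalpy is the next rung, with a barrier of 23.4 kcal/mol in enthalpy above the reactant at its lowest located minimum at ωB97M-V/def2-TZVP//B3LYP-D3(BJ)/ma-def2-SVP (with p functions on hydrogen) in a conductor-like polarizable continuum model of water. Free energy comes next, with a barrier of 21.1 kcal/mol in free energy (harmonic, 1 atm) above the reactant at its lowest located minimum at ωB97M-V/def2-TZVP//B3LYP-D3(BJ)/ma-def2-SVP (with p functions on hydrogen) in a conductor-like polarizable continuum model of water. And the low modes? Their treatment brings a barrier of 21.8 kcal/mol in free energy (low modes after Grimme, 1 atm) above the reactant at its lowest located minimum at ωB97M-V/def2-TZVP//B3LYP-D3(BJ)/ma-def2-SVP (with p functions on hydrogen) in a conductor-like polarizable continuum model of water. The standard state of a free energy is the reference pressure or concentration at which every dissolved species is taken to be present. Change that reference and you have a barrier of 21.1 kcal/mol in free energy (harmonic, 1 M) above the reactant at its lowest located minimum at ωB97M-V/def2-TZVP//B3LYP-D3(BJ)/ma-def2-SVP (with p functions on hydrogen) in a conductor-like polarizable continuum model of water. Beside it stands a barrier of 21.8 kcal/mol in free energy (low modes after Grimme, 1 M) above the reactant at its lowest located minimum at ωB97M-V/def2-TZVP//B3LYP-D3(BJ)/ma-def2-SVP (with p functions on hydrogen) in a conductor-like polarizable continuum model of water.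

What about the level of theory? Go back to the bare electronic energy for this comparison. Keeping the structures of the saddle point and of the minima on both sides as B3LYP-D3(BJ)/ma-def2-SVP (with p functions on hydrogen) gave them, the barrier in electronic energy above the reactant at its lowest located minimum in a conductor-like polarizable continuum model of water is 24.2 kcal/mol at B3LYP-D3(BJ)/ma-def2-SVP (with p functions on hydrogen), 26.6 kcal/mol at M06-2X/def2-TZVP, 25.2 kcal/mol at ωB97X-D/def2-TZVP and 25.5 kcal/mol at ωB97M-V/def2-TZVP.

And the medium? Three continuum media can be set against the bare molecule. Going from the gas phase to a conductor-like polarizable continuum model of dichloromethane at B3LYP-D3(BJ)/ma-def2-SVP (with p functions on hydrogen), both on the geometries optimised in a conductor-like polarizable continuum model of water, in electronic energy, lowers the barrier, counted from the reactant at its lowest located minimum, by 1.4 kcal/mol. Likewise, going from the gas phase to a conductor-like polarizable continuum model of acetonitrile at B3LYP-D3(BJ)/ma-def2-SVP (with p functions on hydrogen), both on the geometries optimised in a conductor-like polarizable continuum model of water, in electronic energy, lowers the barrier, counted from the reactant at its lowest located minimum, by 1.7 kcal/mol. Finally, going from the gas phase to a conductor-like polarizable continuum model of water at B3LYP-D3(BJ)/ma-def2-SVP (with p functions on hydrogen), both on the geometries optimised in a conductor-like polarizable continuum model of water, in electronic energy, lowers the barrier, counted from the reactant at its lowest located minimum, by 1.8 kcal/mol.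

Where does the step lead? The path has a reaction energy of -35.1 kcal/mol in electronic energy between the minima at the two ends of the path at ωB97M-V/def2-TZVP//B3LYP-D3(BJ)/ma-def2-SVP (with p functions on hydrogen) in a conductor-like polarizable continuum model of water. The geometry's own level gives a reaction energy of -38.6 kcal/mol in electronic energy between the minima at the two ends of the path at B3LYP-D3(BJ)/ma-def2-SVP (with p functions on hydrogen) in a conductor-like polarizable continuum model of water.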